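Question: for the rearrangement `C/[C:4](N)=[N+:1](\[O-:8])[NH2:9]>>C[C:4](N)([NH2:9])[N:1]=[O:8]`, which bonds change, and how high is the barrier at each of the levels applied to the same stationary points?

The bond C4-N9 forms and the bond N9-N1 breaks. An amino group therefore leaves nitrogen N1 and arrives on the neighbouring carbon C4. In the reactant `C/[C:4](N)=[N+:1](\[O-:8])[NH2:9]` the atom C4 carries a methyl group and an amino group and is drawn with a double bond to N1. N1 bears a formal positive charge, O8 a formal negative charge, and N9 is the amino nitrogen attached to N1. In the product `C[C:4](N)([NH2:9])[N:1]=[O:8]` the carbon C4 holds a methyl group and two amino groups, and both formal charges are gone. The bond C4-N1 drops to a single bond. The bond N1-O8 rises to a double bond.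

At the saddle point the atoms C4, N1 and N9 form a three-membered ring. O8 lies outside that ring, and so does the changing bond N1-O8.

The drawn structures say which bonds change, but they give no energy. How high is the climb from the reactant minimum to this saddle point? What does each of the other levels give for it, as a single point on the stationary points optimised at the geometry's own level? How does the reaction energy come out at each of them? A convention is needed for the answers: the level is B3LYP-D3(BJ)/def2-SVP in the gas phase and the energies are given in electronic energy, unless something else is named; a barrier is counted from the minimum at the reactant end of the path.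

For the barriers, with the saddle point and the minima on both sides kept as optimised at B3LYP-D3(BJ)/def2-SVP, the barrier in electronic energy above the minimum at the reactant end of the path in the gas phase comes to 45.2 kcal/mol at B3LYP-D3(BJ)/def2-SVP, 45.6 kcal/mol at B3LYP/def2-SVP, 47.9 kcal/mol at M06-2X/def2-TZVP and 45.1 kcal/mol at ωB97M-V/def2-TZVP.

The reaction energies are taken in the same order of levels. The geometry's own level yields a -2.8 kcal/mol reaction energy in electronic energy between the minima at the two ends of the path at B3LYP-D3(BJ)/def2-SVP in the gas phase. Next comes a -2.1 kcal/mol reaction energy in electronic energy between the minima at the two ends of the path at B3LYP/def2-SVP//B3LYP-D3(BJ)/def2-SVP in the gas phase. The third level returns a -6.5 kcal/mol reaction energy in electronic energy between the minima at the two ends of the path at M06-2X/def2-TZVP//B3LYP-D3(BJ)/def2-SVP in the gas phase. The fourth value is a -8.2 kcal/mol reaction energy in electronic energy between the minima at the two ends of the path at ωB97M-V/def2-TZVP//B3LYP-D3(BJ)/def2-SVP in the gas phase.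

What remains are the shifts of the barrier against the geometry's own level. As the calculation has it, going from B3LYP-D3(BJ)/def2-SVP to B3LYP/def2-SVP//B3LYP-D3(BJ)/def2-SVP, in electronic energy in the gas phase, moves the barrier, counted from the minimum at the reactant end of the path, by 0.4 kcal/mol, which counts as about the same. Going from B3LYP-D3(BJ)/def2-SVP to M06-2X/def2-TZVP//B3LYP-D3(BJ)/def2-SVP, in electronic energy in the gas phase, raises the barrier, counted from the minimum at the reactant end of the path, by 2.7 kcal/mol. Going from B3LYP-D3(BJ)/def2-SVP to ωB97M-V/def2-TZVP//B3LYP-D3(BJ)/def2-SVP, in electronic energy in the gas phase, moves the barrier, counted from the minimum at the reactant end of the path, by 0.1 kcal/mol, which counts as about the same.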